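`CO[C:5](=O)[C@:2]1(C)[CH:7]=[CH:3][C:4](C2CCC2)=[CH:6]1`

The saturated ring carbon C2 of the reactant carries a methyl group and the ester group, whose carbonyl carbon is C5. Its ring neighbours are C6 and C7, and each of these bears a hydrogen. C6 is joined by a double bond to C4, the ring carbon that holds the cyclobutyl group, and the second ring double bond joins C7 to C3. The step as drawn is `CO[C:5](=O)[C@:2]1(C)[CH:7]=[CH:3][C:4](C2CCC2)=[CH:6]1>>CO[C:5](=O)[C@@H:6]1[C:2](C)=[CH:7][CH:3]=[C:4]1C1CCC1`. As drawn, from left to right, this step is a [1,5]-sigmatropic shift of an acyl group around a cyclopentadiene ring. The C5-C2 bond breaks and the C5-C6 bond forms, which moves the ester group to the neighbouring ring carbon. C2-C7 rises to a double bond, C4-C3 rises to a double bond, C6-C4 drops to a single bond and C3-C7 drops to a single bond. C6 becomes the saturated carbon, with the ester group and its hydrogen, and the methyl group now stands on a double-bond carbon.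

The forecaster reasoned that the migrating group would matter most for the barrier. It thought that the empty pi orbital of the carbonyl could interact with the diene fragment in the transition state. That interaction should hold C5 in a bridged, partly bonded arrangement. Such an arrangement should be much easier to reach than for a plain alkyl group. It should be harder to reach than for a hydrogen, or for an aldehyde or ketone group. The methyl group on quaternary C2 was also expected to push the ester out and help the bond break. For the reaction energy, the forecaster argued that two substituents on one saturated carbon would be costly in the reactant. The product should have a more substituted diene, with alkyl groups on C2 and C4. Its saturated C6 would carry only one large group. The forecaster concluded that the step would run downhill.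

The height of the climb needs an energy scale. Energies are given in electronic energy at ωB97M-V/def2-TZVP//B3LYP-D3(BJ)/def2-SVP in the gas phase, unless something else is named, and a barrier is counted from the reactant at its lowest located minimum. The ester shift comes with a barrier of 30.6 kcal/mol in electronic energy above the reactant at its lowest located minimum at ωB97M-V/def2-TZVP//B3LYP-D3(BJ)/def2-SVP in the gas phase. The blind forecast of 24.0 kcal/mol for the barrier in electronic energy above the reactant at its lowest located minimum at ωB97M-V/def2-TZVP//B3LYP-D3(BJ)/def2-SVP in the gas phase was 6.6 kcal/mol too low. The saddle point stays as it is while the level changes. The barrier in electronic energy above the reactant at its lowest located minimum in the gas phase, always with the saddle point and the minima on both sides as optimised at B3LYP-D3(BJ)/def2-SVP, comes to 27.7 kcal/mol at B3LYP-D3(BJ)/def2-SVP, 29.3 kcal/mol at B3LYP-D3(BJ)/def2-TZVP, 25.4 kcal/mol at PBE0-D3(BJ)/def2-SVP, 29.9 kcal/mol at ωB97X-D/def2-TZVP and 30.6 kcal/mol at ωB97M-V/def2-TZVP. Three single comparisons come next. Set against B3LYP-D3(BJ)/def2-SVP, B3LYP-D3(BJ)/def2-TZVP//B3LYP-D3(BJ)/def2-SVP raises the barrier, counted from the reactant at its lowest located minimum, by 1.6 kcal/mol, both in electronic energy in the gas phase. Set against B3LYP-D3(BJ)/def2-SVP, PBE0-D3(BJ)/def2-SVP//B3LYP-D3(BJ)/def2-SVP lowers the barrier, counted from the reactant at its lowest located minimum, by 2.3 kcal/mol, both in electronic energy in the gas phase. Set against B3LYP-D3(BJ)/def2-SVP, ωB97X-D/def2-TZVP//B3LYP-D3(BJ)/def2-SVP raises the barrier, counted from the reactant at its lowest located minimum, by 2.2 kcal/mol, both in electronic energy in the gas phase. The continuum media come last. With acetonitrile, going from the gas phase to a conductor-like polarizable continuum model of acetonitrile at B3LYP-D3(BJ)/def2-SVP, in electronic energy, moves the barrier, counted from the reactant at its lowest located minimum, by 0.7 kcal/mol, which counts as about the same, and going from the gas phase to the SMD (solvation model based on density) continuum model of acetonitrile at B3LYP-D3(BJ)/def2-SVP, in electronic energy, moves the barrier, counted from the reactant at its lowest located minimum, by 0.6 kcal/mol, which counts as about the same. With toluene, going from the gas phase to a conductor-like polarizable continuum model of toluene at B3LYP-D3(BJ)/def2-SVP, in electronic energy, moves the barrier, counted from the reactant at its lowest located minimum, by 0.4 kcal/mol, which counts as about the same, and going from the gas phase to the SMD (solvation model based on density) continuum model of toluene at B3LYP-D3(BJ)/def2-SVP, in electronic energy, moves the barrier, counted from the reactant at its lowest located minimum, by 0.1 kcal/mol, which counts as about the same.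

What remains is where the step leads. The path closes with a reaction energy in electronic energy between the minima at the two ends of the path at ωB97M-V/def2-TZVP//B3LYP-D3(BJ)/def2-SVP in the gas phase that comes to -3.6 kcal/mol. The calculation also holds a reaction energy in electronic energy between the separate, relaxed molecules of the two sides at ωB97M-V/def2-TZVP//B3LYP-D3(BJ)/def2-SVP in the gas phase that comes to -3.6 kcal/mol. Beside it stands a reaction energy in electronic energy between the minima at the two ends of the path at B3LYP-D3(BJ)/def2-SVP in the gas phase that comes to -5.0 kcal/mol. The blind forecast of -4.0 kcal/mol for the reaction energy in electronic energy between the separate, relaxed molecules of the two sides at ωB97M-V/def2-TZVP//B3LYP-D3(BJ)/def2-SVP in the gas phase was 0.4 kcal/mol too low, which counts as a hit.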